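Let us write the step on the board and read the groups off the drawing: `c1([nH][nH]c(=O)c1)CN(C[C:6]#[CH:5])c1cc(Cl)cc(Cl)c1.[N:2](=[N+:3]=[N-:9])Cc1ccc(cc1)F>>c1(cc([nH][nH]1)CN(C[c:6]1[cH:5][n:2]([n:3][n:9]1)Cc1ccc(cc1)F)c1cc(Cl)cc(c1)Cl)=O`. On the alkyne, C5 carries only its hydrogen. C6 carries a methylene group, and that methylene is bonded to an amine nitrogen. This nitrogen bears a dichlorophenyl ring and a second methylene, which links it to a five-membered ring with a carbonyl group. On the azide, N2 bears the methylene of the fluorobenzyl group, N3 sits in the middle and N9 stands at the open end. The bonds we have to make are C5-N2 and C6-N9.

Read left to right, the step is a cycloaddition of an azide to a terminal alkyne that gives the 1,4-triazole.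

What can we say before any calculation? The forecaster was shown the structures, the changing bonds, the method and the questions, and no number. The forecaster judged that neither partner was strongly activated. It reasoned that the amine on the alkyne side was only slightly withdrawing. The forecaster thought that the fluorobenzyl group was close to a simple alkyl group. It thought that the para fluorine was too remote to matter. The barrier should then be close to that of a simple alkyl azide adding to a simple alkyne. The forecaster argued that the cost would lie mostly in bending both partners away from linearity. Early bond formation should repay that cost only in part.

And which new bond should be the more advanced? The forecaster reasoned that N9 would bond more readily because of its large orbital coefficient and its greater negative charge, a mistaken premise, since in an alkyl azide the substituted nitrogen, N2, has the larger HOMO coefficient and the more negative partial charge. It reasoned, again mistakenly, that N2 would be less nucleophilic, when N2 is in fact the more nucleophilic end. The forecaster expected C6-N9 to be the shorter bond and C5-N2 the longer one.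

In the calculation the saddle point shows lengths of 2.11 Å for C5-N2 and 2.19 Å for C6-N9 in the transition structure. The guess of 2.20 Å for C5-N2 came out 0.09 Å too long. The forecast of 2.06 Å for C6-N9 ended up 0.13 Å too short. For comparison, the product ring has C5-N2 of length 1.35 Å at the path's product end and a C6-N9 distance of 1.36 Å at the path's product end.

Wiberg bond orders and charges stem from GFN2-xTB. The two forming bonds show a bond order of 0.27 for C5-N2 at the saddle point and a bond order of 0.26 for C6-N9. The alkyne bond and the two azide bonds stand at a bond order of 2.58 for C5-C6, a bond order of 1.48 for N2-N3 and a bond order of 2.08 for N3-N9.

How high does the barrier lie, then?

The origin of the geometries and energies is a neural network potential, OrbMol v2. The potential was fitted to ωB97M-V/def2-TZVPD. Geometries and energies both include a correction from a small network taught on like steps at the potential's target DFT level. Barriers are counted from the complex of the two partners, in gas-phase electronic energy. Here the calculation gives a 25.0 kcal/mol barrier. The blind forecast of 23.0 kcal/mol for the barrier turned out 2.0 kcal/mol too low. Across the whole step we have a reaction energy of -69.7 kcal/mol, between the two end minima. One conformer and arrangement of the partners was followed, and a lower one is not ruled out.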